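Let us put the step on the board and read it slowly: `Br/[CH:8]=[CH:4]/[CH:6]=[CH:2]/CCC[CH:5]=[CH2:9]>>Br[C@@H:8]1[CH2:9][C@H:5]2CCC[C@@H:2]2[CH:6]=[CH:4]1`. Bromine sits on C8, at one end of a chain of four carbons, C8, C4, C6 and C2. That chain is drawn with double bonds at C4-C8 and C2-C6, and with a single bond at C6-C4. C6 and C4 carry only hydrogen. C2, at the other end of the chain, carries a tether of three methylene groups. The tether runs on to C5, and C5 is doubly bonded to C9, a methylene end that bears no other group. As drawn, from left to right, this step is an intramolecular Diels-Alder reaction.

Now we read across the arrow. Two bonds form, C2-C5 and C8-C9. C6-C4 rises to a double bond, while C2-C6, C4-C8 and C5-C9 each drop to a single bond. The drawn product holds a five-membered ring and a six-membered ring that share one bond, and the bromine stays on the six-membered ring. The transition state in the calculation is trans at C2-C5, where the two rings meet. What stays open for us is the course of the reaction: the place of the transition state on the path, its height, and the order in which the two new bonds change.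

Two conventions go on the board. Unless something else is named, an energy here is an electronic energy at B3LYP-D3(BJ)/def2-SVP in the gas phase and a barrier is counted from the minimum at the reactant end of the path. By bond order is meant the Wiberg bond order in the IAO basis, by charge the IAO charge.

We start from the reactant end and watch two pairs of atoms, C2 with C5 and C8 with C9. At 2% of the stretch of the path in which the bonds change, the electronic energy at B3LYP-D3(BJ)/def2-SVP in the gas phase is 9.8 kcal/mol above the minimum at the reactant end of the path, with C2-C5 at 2.63 Å (bond order 0.06), C8-C9 at 2.71 Å (0.06).

Where on the path does the transition state lie? In the calculation, 45% of the stretch of the path in which the bonds change lies before the transition state. How high does it stand? The calculation gives a 19.7 kcal/mol barrier above the minimum at the reactant end of the path, in electronic energy at B3LYP-D3(BJ)/def2-SVP in the gas phase. Beside it stands a 23.8 kcal/mol barrier above the minimum at the reactant end of the path, in electronic energy at ωB97M-V/def2-TZVP//B3LYP-D3(BJ)/def2-SVP in the gas phase. How far have the bond changes come at that point? Judged by how far the bond changes have come at the transition state, 36% on average (under 40% early, over 60% late), the transition state is early; the per cent of the stretch says where it lies on the way, which is another measure.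

And C2-C5 against C8-C9: do they change one after the other, or in the same stretch? Along the path C8-C9 and C2-C5 change together. Along the path the bonds change in one stage. At the transition state, which of the two has come further? C8-C9 and C2-C5 are about equally far along at the transition state. Where does each of them reach half of its change? C2-C5 reaches half of its change at 54% of the stretch of the path in which the bonds change. C8-C9 reaches half of its change at 53% of that stretch.

Beyond the transition state we look once more at the same two pairs, C2 with C5 and C8 with C9. At 98% of the stretch of the path in which the bonds change, the electronic energy at B3LYP-D3(BJ)/def2-SVP in the gas phase is 21.5 kcal/mol below the minimum at the reactant end of the path, with C2-C5 at 1.65 Å (bond order 0.92), C8-C9 at 1.68 Å (0.95). At 98% of that stretch the path is not yet at its end: the energy there lies 16.9 kcal/mol above the minimum at the product end of the path. The step has a reaction energy of -38.4 kcal/mol between the minima at the two ends of the path, in electronic energy at B3LYP-D3(BJ)/def2-SVP in the gas phase.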